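The first glance at `C[C:5]([O:9][C@@H:2](c1ccccc1Cl)[CH:3]=[CH2:1])=[CH2:6]>>C[C:5](=[O:9])[CH2:6][CH2:1]/[CH:3]=[CH:2]\c1ccccc1Cl` falls on the chain C6, C5, O9, C2, C3, C1, whose two ends can meet. C6-C1 forms and O9-C2 breaks; as drawn, C5-O9 rises to a double bond, C6-C5 drops to a single bond, C2-C3 rises to a double bond and C3-C1 drops to a single bond. The ortho-chlorophenyl group stands on C2, a methyl group stands on C5, and C1 is a bare methylene end. The step drawn here, read from left to right, is a Claisen-type [3,3]-sigmatropic rearrangement of an allyl vinyl or allyl aryl ether, sulfide or amine.

The forecaster pictured the six atoms as one cyclic array, with a single transition state and no intermediate. The forecaster reasoned that the boat arrangement would bring eclipsing and transannular repulsions. A barrier estimate would then start from a chair path and take a boat penalty on top. The ortho-chlorophenyl group on C2 was thought to stabilise positive or radical character at the carbon losing its oxygen. The forecaster concluded that O9-C2 would be strongly stretched at the transition state. The forecaster argued that unsubstituted C1 would keep C6-C1 long at that point. The transition state as a whole should be central between reactant and product.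

The optimised saddle point has the boat shape, with the reacting atoms in a ring of six, and it carries a single imaginary frequency of 388i cm-1. Take the carbon-oxygen bond that breaks. It enters the path with O9-C2 at 1.43 Å at the reactant end of the path, and the saddle point has O9-C2 at 1.98 Å at the transition state. The forecast of 1.98 Å for O9-C2 turned out exactly right, which counts as a hit. Now the carbon-carbon bond that forms, for which the saddle point has C6-C1 at 2.41 Å. The forecast of 2.35 Å for C6-C1 turned out 0.06 Å too short, which counts as a hit. The same bond ends with C6-C1 at 1.55 Å at the product end of the path.

How far have the bonds come at this point? The charges are IAO charges and the bond orders are of Wiberg's kind, in the IAO basis, at B3LYP-D3(BJ)/def2-SVP. The two bonds that form and break show an O9-C2 bond order of 0.39 at the transition state and a C6-C1 bond order of 0.29. On the side of C5 come a C5-O9 bond order of 1.37 and a C6-C5 bond order of 1.49. On the side of C3 come a C2-C3 bond order of 1.36 and a C3-C1 bond order of 1.55. Among the charges, the calculation sets O9 with a charge of -0.35 e at the reactant end of the path beside O9 with a charge of -0.45 e at the transition state. Likewise it sets C6 with a charge of -0.41 e at the reactant end of the path beside C6 with a charge of -0.34 e at the transition state. In terms of progress, O9-C2 stands at 58% of its change in bond order, and C6-C1 stands at 29% of its change in bond order. The two forming and breaking bonds have made 44% of their change in bond order on average, with a synchronicity of 0.67 at the transition state. The blind forecast that the transition state would be central holds: this is a central transition state. At the transition state, O9-C2 is further along than C6-C1, and along the path the bonds change in one stage. The motion across the saddle point adds one further figure: of the stretching of the two forming and breaking bonds in the imaginary mode, C6-C1 makes up 56%.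

What remains is the energy of the step. The setting, unless another is named: electronic energy, M06-2X/def2-TZVP//B3LYP-D3(BJ)/def2-SVP, the gas phase, with a barrier measured from the reactant at its lowest located minimum. Between the two ends of the path stands a reaction energy of -18.4 kcal/mol at M06-2X/def2-TZVP//B3LYP-D3(BJ)/def2-SVP in the gas phase, in electronic energy, between the reactant and the product, each at its lowest located minimum. The climb to the saddle point comes out as a barrier of 39.0 kcal/mol at M06-2X/def2-TZVP//B3LYP-D3(BJ)/def2-SVP in the gas phase, in electronic energy, above the reactant at its lowest located minimum. The blind forecast of 31.0 kcal/mol for the barrier in electronic energy above the reactant at its lowest located minimum at M06-2X/def2-TZVP//B3LYP-D3(BJ)/def2-SVP in the gas phase turned out 8.0 kcal/mol too low.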